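`c1(c(c(ccc1)Cl)C(=O)Nc1c(n[nH]c1)C([NH:3][CH:2]1[CH2:1][CH2:5][NH:8][CH2:4][CH2:6]1)=O)F`

A: Start with what hangs on the ring: C2 carries the amide nitrogen N3, whose carbonyl leads to a pyrazole ring, then to another amide and a benzene ring bearing fluorine and chlorine, while N8 carries H8.

B: Here is the drawing: `c1(c(c(ccc1)Cl)C(=O)Nc1c(n[nH]c1)C([NH:3][CH:2]1[CH2:1][CH2:5][NH:8][CH2:4][CH2:6]1)=O)F`. Energies and structures stem from a neural network potential named OrbMol v2.

A: The moving part is the ring C1-C5-N8-C4-C6-C2, and everything beyond N3 lies outside it. No bond forms or breaks: this is a piperidine ring passing out of its chair.

B: H8 on N8 is axial and N3 on C2 is axial in the starting chair. Whether this chair is the lower of the two was not computed.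

A: The forecaster, given the drawing and the motion, placed H8 and N3 on opposite faces, as C2 and N8 sit across the ring from each other. It judged axial H8 cheap, and took the bulkier N3 to suffer gauche contacts that raised this chair and would be partly released on leaving it. It used the usual barrier and twist-boat gap of an unsubstituted ring as a yardstick, and trimmed the cost a little for the ring nitrogen, with its fewer eclipsing hydrogens. Its special feature was the fold bringing C2 and N8 toward the same side, which let the hydrogen on N3 reach N8 in a strained transannular hydrogen bond. It left the pyrazole and benzamide portion as a spectator. It concluded with a barrier a little below the usual value and an end point well below the usual gap.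

B: What did the calculation find for the two minima? The ring starts as a chair and ends as a twist-boat. The potential aims to copy ωB97M-V with def2-TZVPD.

A: The total pucker of the ring is 0.53 Å in the chair, 0.54 Å at the saddle point and 0.77 Å in the twist-boat. In the chair the total of the bond angles around N8 is about 330°, at the saddle point 330°, in the twist-boat about 335°.

B: What does the climb cost? 

A: Numbers mean gas-phase electronic energy, measured from the first minimum, unless said otherwise. The ring pays an 11.1 kcal/mol barrier in electronic energy, or a barrier of 10.9 kcal/mol in free energy at 298 K, low modes after Grimme. One initial conformer stands behind the barrier.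

B: And the end point? 

A: The step ends 5.2 kcal/mol above its start in electronic energy. In free energy at 298 K, end minus start is 4.9 kcal/mol. The twist-boat pays 5.9 kcal/mol in electronic energy for the reverse step.

B: How did the forecast do? 

A: For the barrier in electronic energy the guess stood at 9.5 kcal/mol, 1.6 kcal/mol too low. On end minus start in electronic energy the forecaster said 3.5 kcal/mol, which is 1.7 kcal/mol too low. Other ways out of this chair, and the other chair, were not computed.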